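The question is how high the barrier of the step `COC(=O)C[N-:3]/[N+:9](C)=[N:6]/C.Cl[C:4]#[CH:8]>>COC(=O)C[N:3]1[N:9](C)[N:6](C)[C:4](Cl)=[CH:8]1` stands, how long its two forming bonds are at the transition state, and where on the path that transition state lies.

On seeing the structures, the forecaster reasoned that the chain of three nitrogens would react as a nucleophile at N3, its anionic end. As drawn, from left to right, this step is a 1,3-dipolar cycloaddition of an azimine to an alkyne. Partner A is `C/[N:6]=[N+:9](\C)[N-:3]CC(=O)OC`, which bears N3, N6 and N9, and partner B is `[CH:8]#[C:4]Cl`, which bears C4 and C8.

The drawn structures settle the connectivity. N3 carries the formal negative charge and the ester-bearing methylene group. N9 carries the formal positive charge and a methyl group, and N6 carries a methyl group. C4 bears the chlorine and C8 bears the hydrogen. N6-C4 forms and N3-C8 forms, and a five-membered ring closes over N3, N9, N6, C4 and C8. In the product, single bonds join N9 to N3 and to N6, a double bond joins C4 and C8, and no formal charges remain.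

The forecaster allowed that the ester-bearing methylene would withdraw a little by induction. It still expected N3 to be the nucleophilic end of partner A. The forecaster expected the chlorine on C4 to polarize the triple bond and to lower its empty orbital. It reasoned that C8 would then be somewhat electron poor and the natural partner for N3. It judged N6, with only its methyl group, to be the less nucleophilic end. The forecaster expected N6-C4 to be the longer of the two forming bonds at the transition state. The forecaster thought that the filled orbital of partner A would lie high and that the orbital gap to partner B would be small. It reasoned that such a gap should hold the barrier down. It pictured a highly reactive dipole and a strongly exothermic ring closure, and it expected an early transition state with long forming bonds.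

Now the calculation, beginning with its conventions: the level is ωB97M-V/def2-TZVP//B3LYP-D3(BJ)/def2-SVP in the gas phase and the energies are given in electronic energy, unless something else is named; a barrier is counted from the separated molecules. The frontier orbitals are the natural place to start. Partner A has the HOMO of partner A at -5.5 eV at B3LYP-D3(BJ)/def2-SVP and the LUMO of partner A at -0.9 eV at B3LYP-D3(BJ)/def2-SVP. Partner B has the HOMO of partner B at -7.5 eV at B3LYP-D3(BJ)/def2-SVP and the LUMO of partner B at 0.9 eV at B3LYP-D3(BJ)/def2-SVP. The gap from the HOMO of partner A to the LUMO of partner B at B3LYP-D3(BJ)/def2-SVP, 6.4 eV, is smaller than the gap from the HOMO of partner B to the LUMO of partner A at B3LYP-D3(BJ)/def2-SVP, 6.7 eV.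

Next comes the energy of the whole step, for which the calculation gives a reaction energy of -57.4 kcal/mol in electronic energy between the separate, relaxed molecules of the two sides at ωB97M-V/def2-TZVP//B3LYP-D3(BJ)/def2-SVP in the gas phase. The climb to the saddle point can be split into the cost of distorting each partner and the interaction between the distorted pair. The 22.0 kcal/mol of electronic energy to distort partner A, the 12.6 kcal/mol of electronic energy to distort partner B and the electronic interaction energy of -14.3 kcal/mol between them add up to the barrier of 20.3 kcal/mol in electronic energy above the separated molecules at B3LYP-D3(BJ)/def2-SVP in the gas phase. The climb itself comes out as a 27.0 kcal/mol barrier in electronic energy above the separated molecules at ωB97M-V/def2-TZVP//B3LYP-D3(BJ)/def2-SVP in the gas phase. The blind forecast of 14.0 kcal/mol for the barrier in electronic energy above the separated molecules at ωB97M-V/def2-TZVP//B3LYP-D3(BJ)/def2-SVP in the gas phase lies 13.0 kcal/mol under the calculated value.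

The geometry of the saddle point is the next question. This structure has a single imaginary frequency of 348i cm-1, and along the path the bonds change in one stage. The optimised structure has N6-C4 measuring 2.17 Å at the transition state. The forecast of 2.45 Å for N6-C4 is 0.28 Å longer than the calculated value. The same structure has N3-C8 measuring 2.17 Å. The forecast of 2.15 Å for N3-C8 is 0.02 Å shorter than the calculated value and counts as a hit. For comparison, the finished ring has N6-C4 measuring 1.42 Å at the product end of the path and N3-C8 measuring 1.42 Å.

The last question is how far the bonds have come. The charges are IAO charges and the bond orders are of Wiberg's kind, in the IAO basis, at B3LYP-D3(BJ)/def2-SVP. The bond order of N6-C4 at the transition state, 0.31, and that of N3-C8, 0.32, are about the same. N6-C4 has covered 30% of the way to its product bond order at the transition state, and N3-C8 has covered 29% of the way to its product bond order. The two forming bonds have made 29% of their change in bond order on average. Within the reacting frame, the saddle point has an N6-N9 bond order of 1.33, a C4-C8 bond order of 2.45 and an N9-N3 bond order of 1.31. Charge also moves between the partners: partner A has given up 0.11 e of charge at the transition state, and partner B has taken up 0.11 e of charge at the transition state. On the place of this saddle point along the path, the blind forecast that the transition state would be early holds: the transition state is early.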